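Take the drawn structures as they stand: `c1ccccc1-c1cc(ccc1)O[CH2:9][C@H]1[C@@H]2CN(Cc3n(C)c4ccccc4n3)C[C@@H]21.c12C(=O)[N:1]([O:6])C(=O)c2cccc1>>n1c2c(cccc2)n(C)c1CN1C[C@@H]2[C@@H]([C@H]2[CH:9]Oc2cccc(c2)-c2ccccc2)C1.c1c2c(C(=O)[N:1](C2=O)[OH:6])ccc1`. In kind, the step is a hydrogen atom transfer to the phthalimide N-oxyl radical. What can be read off them with no calculation at all? The substrate carries a methylene carbon, C9, between an aryl ether oxygen and a carbon of a fused cyclopropane ring. The phthalimide oxyl has its radical at O6, which sits on N1. On the right of the arrow, C9-H9 is gone and H9-O6 stands in its place.

The forecaster had the structures, the changing bonds, the method and what was asked, and no number. The opening question is how readily C9-H9 breaks. The forecaster reasoned that the lone pair on the ether oxygen would donate into the developing radical centre, and that the aryl group would weaken this help. It thought that the adjacent cyclopropane could stabilise the radical as well. It expected the new oxygen-hydrogen bond to be somewhat weaker than the carbon-hydrogen bond lost. Does the transition state get help of its own? The forecaster argued that charge transfer from the ether carbon to the oxyl would favour it. It reasoned that contacts between the bound partners would be partly lost at the transition state. And where should H9 stand at that point? The forecaster pictured H9 past the midpoint because the new bond should be the weaker one. It expected the oxygen-hydrogen distance to be the shorter of the two.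

Those are expectations, and each now needs testing. An energy needs its terms stated: barriers count from the partners' complex, in gas-phase electronic energy. The source of the geometries and energies is OrbMol v2 (a neural network potential). The potential aims to copy ωB97M-V with def2-TZVPD. Electronic energies were corrected by a small network trained on related steps at the potential's target DFT level.

How high is the climb? It comes out as a 23.1 kcal/mol barrier. The blind guess of 13.0 kcal/mol for the barrier lies 10.1 kcal/mol under the calculated value. What about the energy balance of the step? The calculation puts it at an 11.3 kcal/mol reaction energy between the two end minima, the products lying together as one complex. Just one starting arrangement and conformer of the partners was followed.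

Does the nitrogen-oxygen bond of the oxyl stay untouched, drawn single as it is on both sides? Across the step the lengths are N1-O6 at 1.25 Å at the path's reactant end, N1-O6 at 1.33 Å at the transition state and N1-O6 at 1.36 Å at the path's end.

Now the bond that breaks. The reactant has C9-H9 at 1.09 Å in the path's first minimum, and the transition state has C9-H9 of length 1.32 Å at the transition state. The forecast of 1.30 Å for C9-H9 is 0.02 Å shorter than the calculated value.

What of the bond that forms? The product has H9-O6 at 0.98 Å at the product end of the path, and the transition state has an H9-O6 length of 1.24 Å at the transition state. The forecast of 1.20 Å for H9-O6 is 0.04 Å shorter than the calculated value. Zero-point energy is missing from the electronic energies, while a hydrogen moves in this step.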